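Six atoms make up the ring in which the bonds change at the saddle point of `CO[C:4]1=[CH:2]C[CH:3]=[CH:1]1.c1coc([CH:7]=[O:6])n1>>CO[C:4]1=[CH:1][C@@H:3]2C[C@H:2]1[C@H:7](c1ncco1)[O:6]2`: C2, C4, C1, C3, O6 and C7. This transition state is endo. On the left of the arrow stands a five-membered carbon ring with a methoxy group on C4, double bonds at C2-C4 and C1-C3, and a methylene group between C2 and C3. Its partner is an aldehyde, with its C7-O6 double bond, on a second five-membered ring that holds oxygen and nitrogen. Reading across the arrow, C2-C7 forms and C3-O6 forms. C2-C4, C1-C3 and C7-O6 each drop to a single bond, and C4-C1 rises to a double bond. The methoxy group stays on C4, and C7 and O6 now bridge C2 and C3. As drawn, from left to right, this step is a hetero-Diels-Alder reaction of a diene with a heterodienophile.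

As someone who plans reactions, I have three plain questions. How high is this barrier, what does the whole step come to, and how far do those numbers differ from one level of theory to another?

The saddle point and the minima on both sides were optimised at B3LYP-D3(BJ)/def2-SVP, and each other level here is a single point on those geometries. The level is B3LYP-D3(BJ)/def2-SVP in the gas phase, the energies are given in electronic energy and a barrier is counted from the separated molecules, unless something else is named. The calculation finds a 9.6 kcal/mol barrier at B3LYP-D3(BJ)/def2-SVP in the gas phase, in electronic energy, above the separated molecules. The full step carries a reaction energy of -11.9 kcal/mol at B3LYP-D3(BJ)/def2-SVP in the gas phase, in electronic energy, between the separate, relaxed molecules of the two sides.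

Now a different functional on those geometries, which brings a 12.2 kcal/mol barrier at M06-2X/6-311+G(d,p)//B3LYP-D3(BJ)/def2-SVP in the gas phase, in electronic energy, above the separated molecules. For the full step, that single point reports a reaction energy of -15.2 kcal/mol at M06-2X/6-311+G(d,p)//B3LYP-D3(BJ)/def2-SVP in the gas phase, in electronic energy, between the separate, relaxed molecules of the two sides. How far is this from the starting barrier? With B3LYP-D3(BJ)/def2-SVP as the reference, M06-2X/6-311+G(d,p)//B3LYP-D3(BJ)/def2-SVP gives a barrier, counted from the separated molecules, that is 2.6 kcal/mol higher, in electronic energy in the gas phase.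

Keep that functional, swap the basis set, and the calculation has a 14.0 kcal/mol barrier at M06-2X/def2-TZVP//B3LYP-D3(BJ)/def2-SVP in the gas phase, in electronic energy, above the separated molecules. The step as a whole comes out with a reaction energy of -13.6 kcal/mol at M06-2X/def2-TZVP//B3LYP-D3(BJ)/def2-SVP in the gas phase, in electronic energy, between the separate, relaxed molecules of the two sides. And the distance from the starting barrier? With B3LYP-D3(BJ)/def2-SVP as the reference, M06-2X/def2-TZVP//B3LYP-D3(BJ)/def2-SVP gives a barrier, counted from the separated molecules, that is 4.4 kcal/mol higher, in electronic energy in the gas phase.

A third functional enters with a 9.8 kcal/mol barrier at PBE0-D3(BJ)/def2-TZVP//B3LYP-D3(BJ)/def2-SVP in the gas phase, in electronic energy, above the separated molecules. Its figure for the whole step is a reaction energy of -15.4 kcal/mol at PBE0-D3(BJ)/def2-TZVP//B3LYP-D3(BJ)/def2-SVP in the gas phase, in electronic energy, between the separate, relaxed molecules of the two sides. What about the starting barrier this time? With B3LYP-D3(BJ)/def2-SVP as the reference, PBE0-D3(BJ)/def2-TZVP//B3LYP-D3(BJ)/def2-SVP moves the barrier, counted from the separated molecules, by no more than 0.2 kcal/mol, in electronic energy in the gas phase: the two values count as about the same.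

The last functional comes with two basis sets, and I take them one after the other. The first gives a 10.9 kcal/mol barrier at ωB97X-D/def2-SVP//B3LYP-D3(BJ)/def2-SVP in the gas phase, in electronic energy, above the separated molecules. Its whole-step figure is a reaction energy of -17.4 kcal/mol at ωB97X-D/def2-SVP//B3LYP-D3(BJ)/def2-SVP in the gas phase, in electronic energy, between the separate, relaxed molecules of the two sides. Against my starting barrier, the position is this clause: with B3LYP-D3(BJ)/def2-SVP as the reference, ωB97X-D/def2-SVP//B3LYP-D3(BJ)/def2-SVP gives a barrier, counted from the separated molecules, that is 1.3 kcal/mol higher, in electronic energy in the gas phase.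

The second basis set gives a 15.1 kcal/mol barrier at ωB97X-D/def2-TZVP//B3LYP-D3(BJ)/def2-SVP in the gas phase, in electronic energy, above the separated molecules. For the full step it has a reaction energy of -11.3 kcal/mol at ωB97X-D/def2-TZVP//B3LYP-D3(BJ)/def2-SVP in the gas phase, in electronic energy, between the separate, relaxed molecules of the two sides. One distance from the starting barrier remains to be asked about, and it is the last on my list. With B3LYP-D3(BJ)/def2-SVP as the reference, ωB97X-D/def2-TZVP//B3LYP-D3(BJ)/def2-SVP gives a barrier, counted from the separated molecules, that is 5.5 kcal/mol higher, in electronic energy in the gas phase.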